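Which carbon of this bromofuran bonds to which carbon of the vinyl ketone, and how high is the barrier for each choice?

Let us start from the drawings. The diene is `Br[c:7]1[cH:6][cH:8]o[cH:4]1`. Its two end carbons are C4 and C8, each joined to the ring oxygen. Bromine sits on C7, right next to C4, while C8 has the unsubstituted C6 beside it. The dienophile is `O=C(C(F)(F)F)[CH:1]=[CH2:9]`. Its C1 carries the trifluoroacetyl group, and C9 is the methylene end.

Two bonds must form in every case, and the ends of the diene can be matched with the dienophile in two ways. In the para paths C8 bonds to C1 and C4 bonds to C9, as in `Br[c:7]1[cH:6][cH:8]o[cH:4]1.O=C(C(F)(F)F)[CH:1]=[CH2:9]>>O=C(C(F)(F)F)[C@H:1]1[C@@H:8]2O[C@@H:4]([C:7](Br)=[CH:6]2)[CH2:9]1`. In the meta paths C4 bonds to C1 and C8 bonds to C9, as in `Br[c:7]1[cH:6][cH:8]o[cH:4]1.O=C(C(F)(F)F)[CH:1]=[CH2:9]>>O=C(C(F)(F)F)[C@@H:1]1[C@@H:4]2O[C@@H:8]([CH:6]=[C:7]2Br)[CH2:9]1`. Each pairing comes in an endo and an exo form, four paths in all: endo para, exo para, endo meta and exo meta. On every path the reacting atoms form a ring of six atoms at the transition state. C1-C9, C4-C7 and C6-C8 drop to single bonds, while C6-C7 rises to a double bond, and that bond carries the bromine in the product.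

Here is what a forecaster would expect from the drawings alone. The forecaster reasoned that the lone pairs of the bromine on C7 would enlarge the orbital coefficient at C4. It expected that C9 would have the largest coefficient on the dienophile and that C4 would bond to it. The forecaster argued that the meta paths would pair mismatched coefficients and that both should sit above the para paths. The forecaster thought that the endo approach would gain stabilization from the carbonyl and would lie below exo within each pair. The gap between the two pairings should exceed the gap between endo and exo.

Unless something else is named, an energy here is an electronic energy at ωB97M-V/def2-TZVP on geometries from B3LYP-D3(BJ)/def2-SVP in the gas phase, and a barrier is counted from the separated molecules. As to the four barriers, the blind forecast that the barriers would rise in the order the endo para path, the exo para path, the endo meta path and the exo meta path holds as far as the calculation tells them apart: in rising order of the barrier in electronic energy above the separated molecules at ωB97M-V/def2-TZVP//B3LYP-D3(BJ)/def2-SVP in the gas phase: the endo para path, 11.6 kcal/mol; the endo meta path, 13.0 kcal/mol, and the exo para path, 13.3 kcal/mol, about the same; the exo meta path, 14.7 kcal/mol.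

Now let us walk to each transition state. Charges are IAO charges and bond orders are Wiberg bond orders in the IAO basis, at B3LYP-D3(BJ)/def2-SVP.

Start with the endo para path, where C8 meets C1 and C4 meets C9. C4-C9 at the transition state of the endo para path, 1.89 Å, is shorter than C8-C1, 2.63 Å, and at the transition state of the endo para path, C4-C9 is further along than C8-C1. The transition state of the endo para path is early.

The exo para path pairs the same atoms. C8-C1 at the transition state of the exo para path, 2.57 Å, is longer than C4-C9, 1.89 Å, and the transition state of the exo para path is central.

The two meta paths join C4 to C1 and C8 to C9. For endo meta, C8-C9 at the transition state of the endo meta path, 1.88 Å, is shorter than C4-C1, 2.60 Å, and the transition state of the endo meta path is central. In the exo meta case, C8-C9 at the transition state of the exo meta path, 1.92 Å, is shorter than C4-C1, 2.45 Å, and the transition state of the exo meta path is central.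

Now set the two endo paths side by side. The endo para path is favoured over the endo meta path, of the paths computed. In the calculation, the barrier in electronic energy above the separated molecules at ωB97M-V/def2-TZVP//B3LYP-D3(BJ)/def2-SVP in the gas phase of the endo para path lies 1.4 kcal/mol below that of the endo meta path. Within the para pairing, the barrier in electronic energy above the separated molecules at ωB97M-V/def2-TZVP//B3LYP-D3(BJ)/def2-SVP in the gas phase of the endo para path lies 1.7 kcal/mol below that of the exo para path. The four paths span a range of 3.1 kcal/mol between the lowest and the highest value of the barrier in electronic energy above the separated molecules at ωB97M-V/def2-TZVP//B3LYP-D3(BJ)/def2-SVP in the gas phase in the series.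

The charges on the reacting carbons can be compared as well. The ends of the diene on the endo para path carry 0.08 e on C8 at the transition state of the endo para path and 0.06 e on C4. Its dienophile carbons carry -0.25 e on C1 and -0.23 e on C9. Turning to the exo meta path, the ends of the diene carry 0.07 e on C8 at the transition state of the exo meta path and 0.07 e on C4. Its dienophile carbons carry -0.24 e on C9 and -0.24 e on C1.

That leaves the reaction energies. In rising order of the reaction energy in electronic energy between the separate, relaxed molecules of the two sides at ωB97M-V/def2-TZVP//B3LYP-D3(BJ)/def2-SVP in the gas phase: the endo meta path, -17.0 kcal/mol, and the endo para path, -16.9 kcal/mol, and the exo para path, -16.5 kcal/mol, and the exo meta path, -16.3 kcal/mol, about the same.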